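Furan, `o1[cH:2][cH:9][cH:8][cH:6]1`, has C2 and C6 as the two ring carbons next to the oxygen, with C9 and C8 between them, each of the four carrying one hydrogen. Its partner, `CC(=O)[C:3](C)=[CH2:5]`, carries a methyl group and an acetyl group on C3, while C5 at the other end of the double bond is an unsubstituted methylene. Two bonds form, C2-C5 and C6-C3. C5-C3 drops to a single bond, as do C2-C9 and C8-C6, and C9-C8 rises to a double bond. The acetyl carbonyl stands outside the list of bonds that change. The ring oxygen stays bonded to C2 and C6, and a six-membered carbon ring closes beneath this oxygen bridge, with C3 now bonded to four carbons. Both paths make these same bonds from the same two molecules, `o1[cH:2][cH:9][cH:8][cH:6]1.CC(=O)[C:3](C)=[CH2:5]>>CC(=O)[C@@:3]1(C)[C@H:6]2O[C@H:2]([CH:9]=[CH:8]2)[CH2:5]1`. In each, the reacting atoms form a ring of six atoms at the transition state, and in both transition states the acetyl carbonyl is s-cis to the reacting double bond beside it. The paths differ by name: the exo path ends in `CC(=O)[C@:3]1(C)[CH2:5][C@H:2]2[CH:9]=[CH:8][C@@H:6]1O2` and the endo path in `CC(=O)[C@@:3]1(C)[CH2:5][C@H:2]2[CH:9]=[CH:8][C@@H:6]1O2`, two products that differ only in the configuration at C3.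

The forecaster reasoned that the orientation of the acetyl group would tell the two transition states apart. The forecaster thought that furan would be reluctant to give up its ring delocalisation. The forecaster argued that any favourable contact between the carbonyl carbon and the ring would be feeble in the endo path. It reasoned that an endo acetyl group on a quaternary C3 would carry a real penalty from the furan oxygen and from C8 and C9, but it was mistaken about the oxygen, which lies on the exo side, away from an endo group. The forecaster pictured the smaller methyl group in the endo position and the acetyl group turned away from the ring at no penalty. The forecaster expected that the exo path would have the lower barrier and that the gap would be modest.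

Barriers are counted from the separated molecules; unless something else is named they are given in electronic energy, in the gas phase, at ωB97M-V/def2-TZVP//B3LYP-D3(BJ)/def2-SVP. The blind forecast that the exo path would have the lower barrier does not hold: the barrier in electronic energy above the separated molecules at ωB97M-V/def2-TZVP//B3LYP-D3(BJ)/def2-SVP in the gas phase on the endo path, 21.0 kcal/mol, is lower than that on the exo path, 22.1 kcal/mol. On the size of the separation, the blind forecast of 1.0 kcal/mol for the gap by which the exo path would lie below the other, both barriers taken in electronic energy above the separated molecules at ωB97M-V/def2-TZVP//B3LYP-D3(BJ)/def2-SVP in the gas phase, came out 2.1 kcal/mol too large.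

The endo path is favoured over the exo path, of the paths computed. In figures, the barrier in electronic energy above the separated molecules at ωB97M-V/def2-TZVP//B3LYP-D3(BJ)/def2-SVP in the gas phase of the endo path lies 1.1 kcal/mol below that of the exo path. With the energies taken at the level of the geometries, the barrier in electronic energy above the separated molecules at B3LYP-D3(BJ)/def2-SVP in the gas phase on the exo path, 17.5 kcal/mol, is higher than that on the endo path, 15.6 kcal/mol. On the product side, the reaction energy in electronic energy between the separate, relaxed molecules of the two sides at ωB97M-V/def2-TZVP//B3LYP-D3(BJ)/def2-SVP in the gas phase on the exo path, -10.2 kcal/mol, and that on the endo path, -10.9 kcal/mol, are about the same.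

What remains is the two transition states themselves. The bond orders are of Wiberg's kind, in the IAO basis, at B3LYP-D3(BJ)/def2-SVP. Along the path, the transition state is central in both paths. For the bonds being made, the mean share of their change in bond order that the two forming bonds have made at the exo transition state, 44%, and that at the endo transition state, 43%, are about the same. The exo saddle point shows 1.90 Å for C2-C5 and 2.46 Å for C6-C3 at the exo transition state, and at the exo transition state, C2-C5 is further along than C6-C3. The endo saddle point shows 1.87 Å for C2-C5 and 2.54 Å for C6-C3 at the endo transition state, and at the endo transition state, C6-C3 is less advanced than C2-C5. For the balance between the two new bonds, the synchronicity at the endo transition state, 0.58, is smaller than that at the exo transition state, 0.66. Set side by side, the bond to the substituted carbon gives one further contrast: C6-C3 at the endo transition state, 2.54 Å, is longer than that bond at the exo transition state, 2.46 Å.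

Does the C6-C3 distance at the transition state go along with the barrier?

In this pair the lower barrier in electronic energy above the separated molecules at ωB97M-V/def2-TZVP//B3LYP-D3(BJ)/def2-SVP in the gas phase goes with the longer C6-C3 distance at the transition state.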